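Study notes on one step, the azomethine ylide and the alkyne. Groups first. In `[CH2:5]=[NH+:9][CH2-:3]` the atoms C5, N9 and C3 run in a chain and neither end carries a substituent: C5 and C3 are bare methylene carbons, while N9 in the middle bears one hydrogen and the formal positive charge. The formal negative charge is drawn on C3, and C5 is drawn double-bonded to N9. In `Fc1c(F)c(F)c(C[C:8]#[CH:7])c(F)c1F` the alkyne C7-C8 is terminal: C7 holds only its hydrogen, and C8 carries a methylene group that links it to a benzene ring with five fluorine atoms. One alkyne carbon therefore bears a substituent and the other bears none, while the two ends of the three-atom partner are alike.

Written out, the step is `[CH2:5]=[NH+:9][CH2-:3].Fc1c(F)c(F)c(C[C:8]#[CH:7])c(F)c1F>>Fc1c(F)c(F)c(C[C:8]2=[CH:7][CH2:5][NH:9][CH2:3]2)c(F)c1F`. The step drawn here, read from left to right, is a 1,3-dipolar cycloaddition of an azomethine ylide to an alkyne.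

Two bonds form, C5-C7 and C3-C8, and a ring of five atoms closes: C5, N9, C3, C8, C7. As drawn, C5-N9 drops to a single bond, and the triple bond C7-C8 ends up double in `Fc1c(F)c(F)c(C[C:8]2=[CH:7][CH2:5][NH:9][CH2:3]2)c(F)c1F`. The methylene link and the fluorinated ring stay out of the drawn changes. The two new bonds are the ones to follow along the path.

Bookkeeping for everything below: unless something else is named, barriers are counted from the complex of the two partners and given in electronic energy, in the gas phase, at B3LYP-D3(BJ)/def2-SVP. Also, by bond order is meant the Wiberg bond order in the IAO basis.

Where on the path does the transition state lie? The transition state lies at 24% of the stretch of the path in which the bonds change. Now C5-C7 and C3-C8 there: the point at 24% of the stretch of the path in which the bonds change has an electronic energy at B3LYP-D3(BJ)/def2-SVP in the gas phase of 2.5 kcal/mol above the complex of the two partners, with 2.54 Å for C5-C7 (bond order 0.20), 2.53 Å for C3-C8 (0.19). The climb to this transition state comes out as a barrier of 2.5 kcal/mol at B3LYP-D3(BJ)/def2-SVP in the gas phase, in electronic energy, above the complex of the two partners. A second calculation on that geometry gives a barrier of 3.3 kcal/mol at ωB97M-V/def2-TZVP//B3LYP-D3(BJ)/def2-SVP in the gas phase, in electronic energy, above the complex of the two partners.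

How far have the bond changes come at this transition state? Judged by how far the bond changes have come at the transition state, 17% on average (under 40% early, over 60% late), the transition state is early; the per cent of the stretch says where it lies on the way, which is another measure. Which of C5-C7 and C3-C8 has come further there? C5-C7 and C3-C8 are about equally far along at the transition state. And along the path, do C5-C7 and C3-C8 change together or one after the other? Along the path C5-C7 and C3-C8 change together. At which points is each of them half changed? C5-C7 is half changed at 50% of the stretch of the path in which the bonds change, and C3-C8 is half changed at 51% of that stretch. The path has a single stage.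

Then C5-C7 and C3-C8 once more: the point at 96% of the stretch of the path in which the bonds change has an electronic energy at B3LYP-D3(BJ)/def2-SVP in the gas phase of 63.5 kcal/mol below the complex of the two partners, with 1.66 Å for C5-C7 (bond order 0.95), 1.64 Å for C3-C8 (0.93). The path goes on beyond the point at 96% of that stretch: the energy there is still 17.3 kcal/mol above the minimum at the product end of the path. For the whole step, the calculation gives a reaction energy of -80.8 kcal/mol at B3LYP-D3(BJ)/def2-SVP in the gas phase, in electronic energy, between the minima at the two ends of the path.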